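A: Every atom keeps its bonds on both sides of this step, and start and end share the same drawing.

B: Here it is: `c1(ccc(nc1)/C(=N/[NH:9][C:6]([N:1]1[CH2:10][CH2:4][N:8]([c:5]2[cH:7]cccn2)[CH2:3][CH2:2]1)=S)N)F`

A: The moving atoms run C10-C4-N8-C3-C2-N1, which is the whole ring, with N1 and N8 opposite each other. N1 carries C6, which bears sulfur and leads through N9 into the side arm, and a fluorinated pyridine ring ends that arm. N8 carries another pyridine ring at C5. What is the step?

B: The step is a piperazine ring passing out of its chair. From the chair the ring goes over to a twist-boat. OrbMol v2 (a neural network potential) yielded both energies and geometries.

A: The forecaster, working blind, first read both ring nitrogens as flattened, N1 by giving its lone pair to the thiocarbonyl through C6 and N8, less fully, by donating into the pyridine ring at C5. It reasoned that such nitrogens carry no hydrogens to eclipse and twist easily, so the chair ought to leave at somewhat lower cost than the all-carbon ring. Against that, it weighed the bulky thiocarbonyl group pressing on the equatorial hydrogens of C2 and C10, though it judged that the conjugation at N1 would survive if the twist kept that nitrogen flat. It also charged a small penalty for the overlap the aryl ring at N8 would lose as that nitrogen changed shape. The long side arm it set aside as remote, reasoning that any contact with sulfur would persist along the path in the gas phase and add little. With those reasons weighed, it put a figure on the crest.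

B: The zero is the starting form, in gas-phase electronic energy, save where noted. Leaving the chair takes a climb of 6.6 kcal/mol in electronic energy to the saddle point. One starting conformer underlies the barrier.

A: And the forecast?

B: For the barrier in electronic energy the guess came to 9.5 kcal/mol, 2.9 kcal/mol too high.

A: What do the ring nitrogens do along the way?

B: The total of the bond angles around N8 moves from about 350° through 352° at the saddle to about 360°. The tilt about C6-N1, counted from flat, is about 5° at the transition state, and the tilt about N8-C5, counted from flat, is about 10° at the saddle. The calculation also gives 6.8 kcal/mol as the free energy of activation at 298 K (low modes treated after Grimme).

A: What lies past the twist-boat?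

B: The step stops short of the other chair, which was left out.

A: How do the ends compare?

B: End minus start is 0.2 kcal/mol in electronic energy, too little to call one the lower. In free energy at 298 K, the end minus the start is 0.0 kcal/mol.

A: What stands behind these energies?

B: The potential mimics ωB97M-V/def2-TZVPD.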